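The bonds stay exactly as they are on both sides of this step, and every ring keeps its atoms and its substituents. The first molecule, case A, is `c1c(-c2c[cH:4][c:8](s2)-[c:2]2[cH:11]c([n:7][n:9]2-[c:5]2[cH:1]ccc[c:10]2[Cl:6])C(C)(O)C)cccc1S(C)(=O)=O`, and the second, case B, is `c1cc[c:15]([c:19]([cH:16]1)-[c:17]1[n:13]c[nH][c:18]1-[c:14]1ccc(OC)cc1)Cl`. Each shows a turn about the bond that joins two aromatic rings, by way of the flat form. In both drawings the moving bond carries a benzene ring with a chlorine beside the axis, and on the far side sits an aromatic ring holding nitrogen, with another aromatic group on the next ring atom. Both geometries and energies were computed with OrbMol v2, which is a neural network potential. The differences start at the axis itself. In case A the benzene ring hangs on a ring nitrogen of a pyrazole, whereas in case B it hangs on a ring carbon of an imidazole. The neighbouring group differs too: case A carries a thiophene that holds another benzene ring with a methylsulfonyl group, and case B carries a benzene ring with a methoxy group. The imidazole has its ring hydrogen on the nitrogen bonded to C18, and the pyrazole has a hydroxyl-bearing carbon with its pair of methyl groups on the ring carbon bonded to N7.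

Start with case A. Of the four atoms beside the axis of case A, C2 bears an aryl ring, N7 is bare, C10 bears a chlorine and C1 bears a hydrogen. At the top of the barrier C2 of case A faces C1 and N7 faces C10. Those are the edges to watch as the rings swing through. The angle between the two ring planes of case A goes from about 80° in the starting form to 1° at the top of the barrier and to about 80° in the final form. The torsion C2-N9-C5-C10 of case A measures 178° at the top of the barrier. For the contacts, C8 is the thiophene carbon bonded to C2, and H1 is the hydrogen on C1. On the edge where C2 of case A faces C1, the closest contact at the top of the barrier is C8···H1 at 2.21 Å. On the opposite edge the chlorine comes into play. Where N7 of case A passes C10, the nearest approach is N7···Cl6 at 2.83 Å. The group joined through C2-C8 of case A turns as well, and it takes the methylsulfonyl-bearing ring along with it. N9-C5 of case A moves from 1.42 Å through 1.43 Å at the top of the barrier to 1.42 Å. At the top of the barrier the angle N9-C5-C1 of case A comes to 119°; it is 120° in the starting form and 120° in the final form. Barriers count from the first minimum, in gas-phase electronic energy. The path of this molecule crosses a saddle point 12.1 kcal/mol above the start for case A. A single starting conformer stands behind each barrier. The end of case A lies at 0.7 kcal/mol against the start, which counts as level.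

Now read the second drawing in the same way. Next to the axis of case B, C18 bears an aryl ring, N13 is bare, C15 bears a chlorine and C16 bears a hydrogen. Going through the plane brings C18 of case B past C16 and N13 past C15. Here C14 is the benzene carbon bonded to C18, and H16 is the hydrogen on C16. At the top of the barrier the angle between the two ring planes of case B comes to 0°; it is about 70° in the starting form and about 65° in the final form. On the edge where C18 of case B faces C16, the closest contact at the top of the barrier is C14···H16 at 2.32 Å. The group joined through C14-C18 of case B turns as well. The path crosses a saddle point 6.3 kcal/mol above the start for case B. End minus start of case B is 0.1 kcal/mol, too little to call one the lower. One way over the top was located in each molecule, and more may exist. Both paths come from the same calculation. The potential stands in for ωB97M-V in def2-TZVPD. Which of the pair has the higher barrier? The barrier of case A is 5.8 kcal/mol higher than that of case B. Recall the thiophene against the methoxyphenyl group, and the nitrogen against the carbon at the axis. These are different molecules, so a gap in barrier need not come from the axis alone.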